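Both reactants are four-membered lactones, `C[CH:9]1[O:6][C:4](=O)[CH:3]1N` and `C[CH:9]1[O:6][C:4](=O)[CH2:3]1`. In each ring C9 bears a methyl group and is joined to the ring oxygen O6, O6 is joined to the carbonyl carbon C4, and C4 is joined to C3, which closes the ring back to C9. The step splits the ring into an alkene and carbon dioxide: C3-C4 breaks, C9-O6 breaks, and C9-C3 and C4-O6 each rise to a double bond. The one change sits on C3, an atom that gives up a bond in the step. In the amino member C3 carries an amino group, in the hydrogen member only hydrogen atoms.

From the structures the forecaster reasoned that the carbon-oxygen bond would run ahead of the carbon-carbon bond, and it reasoned that C9 would then bear partial positive charge. The forecaster argued that the nitrogen lone pair could push electron density through C3 toward C9 as the new pi bond develops. It reasoned that the amino group would also end on an alkene carbon in conjugation with the new double bond, and that this should make the step more downhill and the transition state lower. The amino member was therefore expected to have the lower barrier.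

For all that comes next, energies are given in electronic energy at ωB97M-V/def2-TZVP//B3LYP-D3(BJ)/def2-SVP in the gas phase, unless something else is named, and a barrier is counted from the minimum at the reactant end of the path. On the two barriers: the blind forecast that the amino member would have the lower barrier does not hold: the barrier in electronic energy above the minimum at the reactant end of the path at ωB97M-V/def2-TZVP//B3LYP-D3(BJ)/def2-SVP in the gas phase for the hydrogen member, 41.3 kcal/mol, and that for the amino member, 42.2 kcal/mol, are about the same. Set side by side, the barrier in electronic energy above the minimum at the reactant end of the path at ωB97M-V/def2-TZVP//B3LYP-D3(BJ)/def2-SVP in the gas phase of the amino member and that of the hydrogen member lie 0.9 kcal/mol apart, which counts as about the same.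

The transition states come next, each a ring of the four reacting atoms. For what concerns the progress of bonds, the bond orders are of Wiberg's kind, in the IAO basis, at B3LYP-D3(BJ)/def2-SVP. The amino group stands on C3. The bond to ask about at once is C3-C4, and the calculation gives that C3-C4 at the transition state of the amino member, 1.75 Å, is shorter than that bond at the transition state of the hydrogen member, 1.80 Å. For the other breaking bond and for the overall progress, the calculation finds that the two members are about the same in the C9-O6 distance and the mean share of their change in bond order that the two breaking bonds have made, all at the transition state. Within the amino member, C9-O6 is further along than C3-C4 at the transition state of the amino member. Within the hydrogen member, C9-O6 is further along than C3-C4 at the transition state of the hydrogen member. As to how evenly the bonds change, the calculation gives that the synchronicity at the transition state of the amino member, 0.64, is smaller than that at the transition state of the hydrogen member, 0.71. As to the place along the path, the transition state is central in both members. There remains the question of where the step ends, and here the calculation gives that the reaction energy in electronic energy between the minima at the two ends of the path at ωB97M-V/def2-TZVP//B3LYP-D3(BJ)/def2-SVP in the gas phase for the hydrogen member, -9.3 kcal/mol, is higher than that for the amino member, -14.8 kcal/mol.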